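Which bonds have to be made in `C[C:9](=[O:8])[CH:10]=[C:5]=[O:1].C1CC([CH:7]=[O:2])C1>>C[C:9]1=[CH:10][C:5](=[O:1])[O:2][C@H:7](C2CCC2)[O:8]1`, and between which atoms?

As drawn, from left to right, this step is a [4+2] cycloaddition of an alpha-oxoketene with a carbonyl compound to a 1,3-dioxin-4-one.

Two bonds form: O8-C7 and C5-O2. No bond in the drawing breaks outright; every other change is a change of order between atoms that stay bonded.

What does each molecule bring to those two bonds? The alpha-oxoketene `C[C:9](=[O:8])[CH:10]=[C:5]=[O:1]` offers O8 and C5 as the two ends of a chain of four atoms: O8, C9, C10 and C5. C5 is the ketene carbon, doubly bonded to both C10 and O1. C10 bears one hydrogen. C9 is a ketone carbon that bears O8 and a methyl group. The carbonyl compound `C1CC([CH:7]=[O:2])C1` is an aldehyde: C7 bears one hydrogen, O2 and a cyclobutane ring, and that ring of four carbons stands outside the reacting atoms. O8 meets C7, and C5 meets O2.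

Which bonds change their drawn order? C7-O2 drops to a single bond. O8-C9 drops to a single bond, C10-C5 drops to a single bond, and C9-C10 rises to a double bond. C5-O1 is drawn as a double bond on both sides of the arrow.

What is new in the product? The molecule `C[C:9]1=[CH:10][C:5](=[O:1])[O:2][C@H:7](C2CCC2)[O:8]1` holds a six-membered ring of C7, O8, C9, C10, C5 and O2. C7 now bears two ring oxygens, one hydrogen and the cyclobutane ring, and it is drawn as a stereocentre of one handedness. C5 now bears O2 in the ring and O1 outside it.

Gas phase, electronic energies, barriers from the complex of the two partners; the geometries come from B3LYP-D3(BJ)/def2-SVP. Counted from the separated molecules this step's barrier at B3LYP/def2-SVP is 1.5 kcal/mol: the two first bind to a complex 3.6 kcal/mol below them, and it is from that complex that the climb to the saddle point starts; so the barriers here count from it. The depth of the complex is no sharp number here: in a double-zeta basis close partners borrow each other's basis functions, and that lowers both the complex and the transition state by a few kcal/mol against the separated molecules.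

At B3LYP/def2-SVP this step's barrier is 5.1 kcal/mol, at B3LYP-D3(BJ)/def2-SVP 4.3 kcal/mol: a move by -0.8 kcal/mol. The 248 steps of its class computed alike show -0.7 kcal/mol in the median for that change, eight of ten between -1.7 kcal/mol and +1.4 kcal/mol: this step lies inside that span. Add the class's median to a barrier at B3LYP/def2-SVP: in eight of ten or more of these steps the sum lay within 2.1 kcal/mol of the barrier at B3LYP-D3(BJ)/def2-SVP; on a next step of the class allow for as much. For this step the sum is 4.4 kcal/mol and the barrier at B3LYP-D3(BJ)/def2-SVP 4.3 kcal/mol: 0.1 kcal/mol apart, within the allowance; without the median added the miss is 0.8 kcal/mol; this step is itself among the 248 steps counted.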